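`[H]/N=[C:3](\C)[N+:8](=[CH2:6])/[CH:1]=[CH:4]\[CH2-:7]`

Question: how high is the barrier, and what does the transition state look like, when the carbon C3 with its methyl and imine groups moves from N8 to C7 in `[H]/N=[C:3](\C)[N+:8](=[CH2:6])/[CH:1]=[CH:4]\[CH2-:7]`?

The forecaster could see the two drawn structures, the bonds that change, the level of theory and the medium. It could see no energy, no length and no bond order. The product is `[H]/N=[C:3](\C)[CH2:7]/[CH:4]=[CH:1]\[N:8]=[CH2:6]`. As drawn, the reactant bears a formal positive charge on N8 and a formal negative charge on C7, and the product bears no formal charge. C7-C3 forms and C3-N8 breaks. The atoms C3, N8, C1, C4 and C7 make up a ring of five at the transition state.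

From these structures the forecaster reasoned that the step cancels two opposite charges and should therefore release much energy. It reasoned that such a step should have a transition state close to the reactant and a small barrier. The forecaster pictured C7 as a strong nucleophile and C3 as a strong electrophile, so that the new bond would begin to form while the old bond was still close to its normal length. In the forecaster's view the methyl group on C3 would stand little in the way, and the imine nitrogen on C3 could take up charge as the new bond forms. The forecaster concluded that the forming bond should still be long at the saddle point and that the breaking bond should be stretched only slightly.

Now the geometry. The calculation starts with C3-N8 at 1.47 Å at the reactant end of the path. At the saddle point it gives C7-C3 at 2.00 Å and C3-N8 at 1.56 Å at the transition state. The motion across the saddle point has a single imaginary frequency of 442i cm-1, and within it C7-C3 makes up 98% of the stretching of the two forming and breaking bonds in the imaginary mode.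

How far have the two bonds changed? A convention is needed here: the bond orders are of Wiberg's kind, in the IAO basis and the charges are IAO charges, at B3LYP-D3(BJ)/def2-SVP. The calculation gives a C7-C3 bond order of 0.47 at the transition state and a C3-N8 bond order of 0.79. Counted as progress, C7-C3 stands at 47% of its change in bond order, while C3-N8 stands at 14% of its change in bond order. As for the sequence, along the path C3-N8 lags behind C7-C3, and along the path the bonds change in one stage. The charge that the calculation puts on the attacking carbon is -0.38 e on C7 at the reactant end of the path and -0.34 e on C7 at the transition state.

Now the energies, with their convention: barriers are counted from the minimum at the reactant end of the path; unless something else is named they are given in electronic energy, in the gas phase, at ωB97M-V/def2-TZVP//B3LYP-D3(BJ)/def2-SVP. The calculation gives a reaction energy of -36.3 kcal/mol in electronic energy between the minima at the two ends of the path at ωB97M-V/def2-TZVP//B3LYP-D3(BJ)/def2-SVP in the gas phase. For the climb it gives a barrier of 13.9 kcal/mol in electronic energy above the minimum at the reactant end of the path at ωB97M-V/def2-TZVP//B3LYP-D3(BJ)/def2-SVP in the gas phase.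

The verdicts come item by item. On the position of the saddle point: the blind forecast that the transition state would be early holds: the saddle point is early. On the forming bond: the blind forecast of 2.25 Å for C7-C3 at the transition state came out 0.25 Å too long. On the breaking bond: the forecast of 1.65 Å for C3-N8 came out 0.09 Å too long, which counts as a hit. On the barrier: the blind forecast of 8.0 kcal/mol for the barrier in electronic energy above the minimum at the reactant end of the path at ωB97M-V/def2-TZVP//B3LYP-D3(BJ)/def2-SVP in the gas phase came out 5.9 kcal/mol too low.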